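Which bonds have to be made and broken in the step `CC[N-:5]/[N+:7](C)=[N:2]/C.CO[C:4]#[CH:3]>>CC[N:5]1[N:7](C)[N:2](C)[C:4](OC)=[CH:3]1`, and what sits at the reacting atoms?

As drawn, from left to right, this step is a 1,3-dipolar cycloaddition of an azimine to an alkyne.

N2-C4 and N5-C3 are the two bonds to be made, and no pair of atoms bonded on the left stands apart on the right. The left side holds two molecules. `CC[N-:5]/[N+:7](C)=[N:2]/C` is an open chain of three nitrogens: N5 carries an ethyl group and the formal negative charge, the central N7 carries a methyl group and the formal positive charge, and N2, joined to N7 by a double bond, carries the other methyl group. In `[CH:3]#[C:4]OC` the triple bond joins C4, which bears a methoxy group through its oxygen, to C3, which bears one hydrogen. The right side holds one molecule, `CC[N:5]1[CH:3]=[C:4](OC)[N:2](C)[N:7]1C`, a ring of five atoms with N5, N7 and N2 in a row. N2-N7 drops to a single bond, and C4-C3 is a double bond in the ring. The two formal charges are gone from N5 and N7. Of the new bonds, N2-C4 joins the methyl-bearing end nitrogen to the methoxy-bearing carbon, and N5-C3 joins the ethyl-bearing end nitrogen to the carbon with the hydrogen.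

Each reaction energy is taken between the separate, relaxed molecules of the two sides; both levels are run on one set of geometries, from B3LYP-D3(BJ)/def2-SVP; the comparison is of electronic energies in the gas phase.

This step's reaction energy reads -60.4 kcal/mol at M06-2X/def2-TZVP and -63.3 kcal/mol at ωB97M-V/def2-TZVP: a shift of -2.9 kcal/mol.

Among the 413 steps counted for this class, shifts run from -3.7 kcal/mol to -1.8 kcal/mol in eight cases of ten, with a median of -2.8 kcal/mol; this step, one of those counted, lies inside that span.

As to a further step of the class, take 2.8 kcal/mol off its reaction energy at M06-2X/def2-TZVP to estimate the one at ωB97M-V/def2-TZVP, with a margin of 1.0 kcal/mol (how far the span above reaches from its median); the margin is on the shift between the two levels alone, not on how accurate either level is.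

Applied to this step, the rule turns -60.4 kcal/mol into -63.2 kcal/mol (less 2.8 kcal/mol); the calculation at ωB97M-V/def2-TZVP has -63.3 kcal/mol; the difference, 0.1 kcal/mol, is inside the margin.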